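`O=[N+]([O-])c1ccc(-c2ccc[c:7](-[c:9]3[n:8][o:4][c:3](=O)[o:6]3)c2)cc1`

Read off the structures as drawn, the groups on the reacting atoms are an aryl ring, joined through its carbon C7 to C9, and an exocyclic carbonyl oxygen on C3: `O=[N+]([O-])c1ccc(-c2ccc[c:7](-[c:9]3[n:8][o:4][c:3](=O)[o:6]3)c2)cc1>>O=[C:3]=[O:4].O=[N+]([O-])c1ccc(-c2ccc[c:7]([N:8]=[C:9]=[O:6])c2)cc1`. As drawn, from left to right, this step is a loss of carbon dioxide from a dioxazolone to an isocyanate (the Lossen type). The reactant holds three rings. Its five-membered ring runs C9, N8, O4, C3, O6 and closes from O6 back onto C9. Within this ring, C9 is double-bonded to N8 and singly bonded to O6, and its third partner outside the ring is C7. The carbonyl carbon C3 stands between the ring oxygens O4 and O6, and N8 is bonded to O4 through the one nitrogen-oxygen bond of the ring. N8 carries no group outside the ring. The benzene ring that holds C7 has hydrogen on both ring positions next to C7. A second benzene ring sits meta to C7, and this second ring carries a nitro group para to the bond between the two benzene rings. Three bonds break: C7-C9, N8-O4 and C3-O6. One bond forms, C7-N8, so the aryl ring passes from C9 to N8. C9-O6 rises to a double bond, and O4-C3 rises to a double bond. The five-membered ring is gone, and two molecules stand in its place: carbon dioxide, `O=[C:3]=[O:4]`, with O4 and the carbonyl oxygen on C3, and the isocyanate `[O:6]=[C:9]=[N:8][c:7]1cccc(-c2ccc([N+](=O)[O-])cc2)c1`, in which N8 bears the aryl ring and C9 bears O6. Geometries from B3LYP-D3(BJ)/def2-SVP; on them electronic energies in the gas phase, barriers from the reactant at its lowest located minimum. At M06-2X/def2-TZVP this step's barrier is 49.6 kcal/mol, at ωB97M-V/def2-TZVP 44.9 kcal/mol: a move by -4.7 kcal/mol. Among the 132 steps of its class computed alike the median move is -4.2 kcal/mol; between -4.8 kcal/mol and -3.6 kcal/mol lie eight of ten: this step lies inside that span. Add the class's median to a barrier at M06-2X/def2-TZVP: in eight of ten or more of these steps the sum lay within 0.6 kcal/mol of the barrier at ωB97M-V/def2-TZVP; on a next step of the class allow for as much. For this step the sum is 45.4 kcal/mol and the barrier at ωB97M-V/def2-TZVP 44.9 kcal/mol: 0.5 kcal/mol apart, within the allowance.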